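Trust nothing yet; read the drawing. The reaction as drawn is `N#CC[N:1]=[N+:4]=[N-:3].O=[N+]([O-])c1cccc(C[C:6]#[CH:7])c1>>N#CC[n:1]1[n:4][n:3][c:6](Cc2cccc([N+](=O)[O-])c2)[cH:7]1`. N1 carries a methylene group, and that methylene bears a cyano group. N4 is the central nitrogen of the chain, with a formal positive charge, and N3 is its terminal nitrogen, with a formal negative charge. C7 is the alkyne end that bears a hydrogen. C6 bears a methylene that ties it to a benzene ring, and a nitro group stands meta to that methylene on the ring. C7-C6 is drawn as a triple bond on the left. As drawn, from left to right, this step is a 1,3-dipolar cycloaddition of an azide to an alkyne.

Two bonds form: N1-C7 and N3-C6. The product as drawn holds a ring of five atoms. Read round that ring, the atoms run N1, N4, N3, C6, C7. C7 keeps its hydrogen, C6 keeps its methylene, and N1 keeps its own. Every atom of the two reactants stands in the product. The cyano group and the nitro group are drawn alike on both sides. A drawn bond is a claim about the two ends of the path, and the claim says nothing of the way between them. Distances and energies have to come from the calculation, and their terms have to be stated. What follows is electronic energy at B3LYP-D3(BJ)/def2-SVP in the gas phase, with each barrier counted from the complex of the two partners, wherever nothing else is named. By bond order is meant the Wiberg bond order in the IAO basis, by charge the IAO charge.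

Now to the distances. How far does N1 stand from C7 on the climb, and N3 from C6, and at what energy? At 3% of the stretch of the path in which the bonds change, the electronic energy at B3LYP-D3(BJ)/def2-SVP in the gas phase is 17.5 kcal/mol above the complex of the two partners, with N1-C7 at 2.45 Å (bond order 0.08), N3-C6 at 2.53 Å (0.07). Where, then, does the transition state lie? The transition state lies at 30% of the stretch of the path in which the bonds change. How high does it stand? The calculation gives a barrier of 23.6 kcal/mol above the complex of the two partners, in electronic energy at B3LYP-D3(BJ)/def2-SVP in the gas phase. Beside that figure stands a barrier of 26.6 kcal/mol above the complex of the two partners, in electronic energy at ωB97M-V/def2-TZVP//B3LYP-D3(BJ)/def2-SVP in the gas phase. How far have the bond changes come at that transition state? Judged by how far the bond changes have come at the transition state, 22% on average (under 40% early, over 60% late), the transition state is early; the per cent of the stretch says where it lies on the way, which is another measure. The path has a single stage.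

What do N1-C7 and N3-C6 show on the descent? At 77% of the stretch of the path in which the bonds change, the electronic energy at B3LYP-D3(BJ)/def2-SVP in the gas phase is 18.8 kcal/mol below the complex of the two partners, with N1-C7 at 1.70 Å (bond order 0.92), N3-C6 at 1.60 Å (0.99). From the point at 77% of that stretch the energy has 44.8 kcal/mol yet to fall to the minimum at the product end of the path. The step comes with a -63.6 kcal/mol reaction energy between the minima at the two ends of the path, in electronic energy at B3LYP-D3(BJ)/def2-SVP in the gas phase.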